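Let us put the two reactants side by side and read what is drawn. The hydroxy member is `C=[C:7]([C:9](N)=O)[C:8](O)=[CH2:1]` and the methyl member is `C=[C:7]([C:9](N)=O)[C:8](C)=[CH2:1]`. In both, C7 carries the amide carbon C9 and a methylene group, and C7 is bonded to C8, which is doubly bonded to the methylene carbon C1. The one thing we change is the group on C8, a hydroxy group in one case and a methyl group in the other. C8 itself neither takes on nor gives up a partner atom. It is the neighbour of both C7 and C1.

Now the products, `C=[C:7]=[C:8](O)[CH2:1][C:9](N)=O` and `C=[C:7]=[C:8](C)[CH2:1][C:9](N)=O`. C9-C1 forms and C9-C7 breaks. C8-C7 rises to a double bond, and C8-C1 drops to a single bond. The four reacting atoms C9, C7, C8 and C1 make a ring of four at the saddle point, and the varied group hangs on the ring atom opposite C9.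

What would one say from the structures alone? The forecaster pictured C9 bonded to both ends of an allyl-like unit with C8 as its middle atom. The forecaster reasoned that a methyl group there should do very little. The forecaster argued that the lone pairs of the hydroxy oxygen could feed the middle carbon, which it thought to be short of electrons at the saddle point. It reasoned that the hydroxy hydrogen could also reach the amide oxygen with greater comfort at the saddle point than in the reactant. The hydroxy member was therefore expected to have the lower barrier, by a gap that the forecaster judged to be limited by the moderate response of the middle allyl position.

We need energies now, and a convention for them: barriers are counted from the reactant as the data set optimised it on its own; unless something else is named they are given in electronic energy, in the gas phase, at B3LYP-D3/TZVP. The energies are the RGD1 data set's own, at B3LYP-D3/TZVP; the set assigned each saddle point to its reaction with a trained classifier and reports no path followed from any of them at a DFT level; bond orders and charges are ours, at B3LYP-D3(BJ)/def2-SVP on the data set's geometries. On which member comes out where: the blind forecast that the hydroxy member would have the lower barrier holds: the barrier in electronic energy at B3LYP-D3/TZVP in the gas phase (above the reactant as the data set optimised it on its own) for the methyl member, 81.5 kcal/mol, is higher than that for the hydroxy member, 79.6 kcal/mol. From one member to the other, the calculation gives that the barrier in electronic energy at B3LYP-D3/TZVP in the gas phase (above the reactant as the data set optimised it on its own) of the hydroxy member lies 1.9 kcal/mol below that of the methyl member. On the size of that gap: the blind forecast of 3.0 kcal/mol for the gap by which the hydroxy member would lie below the other, both barriers taken in electronic energy at B3LYP-D3/TZVP in the gas phase (above the reactant as the data set optimised it on its own), came out 1.1 kcal/mol too large, which counts as a hit.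

Next we look at each saddle point, and for that we say what our quantities are: the charges are IAO charges and the bond orders are of Wiberg's kind, in the IAO basis, at B3LYP-D3(BJ)/def2-SVP on the data set's geometries. On its position, the calculation gives that the transition state is central in both members. For the two bonds to C9, C9-C7 and C9-C1 are about equally far along at the transition state of the methyl member. Across the pair, the two members are about the same in the mean share of their change in bond order that the two forming and breaking bonds have made, the charge on C9 and the synchronicity, all at the transition state.

The ring atoms next to C8 are where we ask next. At C1, the calculation finds that the charge on C1 at the transition state of the hydroxy member, -0.38 e, is more negative than that at the transition state of the methyl member, -0.32 e. At C7, the charge on C7 at the transition state of the methyl member, -0.03 e, is more positive than that at the transition state of the hydroxy member, -0.10 e. For the product side, the calculation gives that the reaction energy in electronic energy at B3LYP-D3/TZVP in the gas phase (between the molecules of the two sides, each as the data set optimised it on its own) for the methyl member, 10.2 kcal/mol, is lower than that for the hydroxy member, 12.1 kcal/mol.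

Which charge at the transition state goes with the lower barrier in this pair?

In this pair the lower barrier in electronic energy at B3LYP-D3/TZVP in the gas phase goes with the more negative charge on C7 at the transition state.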